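`Br[C:5]#[N+:9][O-:4].C[C:8](C)=[CH:3]c1ccc(Br)cc1`

Notes to self. The ring to keep in view has five atoms: C5, N9, O4, C8 and C3. Three of them come from one partner and two from the other. The reaction as drawn is `Br[C:5]#[N+:9][O-:4].C[C:8](C)=[CH:3]c1ccc(Br)cc1>>C[C:8]1(C)[O:4][N:9]=[C:5](Br)[C@H:3]1c1ccc(Br)cc1`. As drawn, from left to right, this step is a 1,3-dipolar cycloaddition of a nitrile oxide to an alkene.

Each side, read slowly. In `[O-:4][N+:9]#[C:5]Br`, C5 carries the bromine atom and a triple bond to N9, and N9 carries O4. N9 has a formal plus charge and O4 a formal minus charge. In `C[C:8](C)=[CH:3]c1ccc(Br)cc1`, a double bond joins C3 and C8. C8 carries two methyl groups; C3 carries one hydrogen and a para-bromophenyl ring. In `C[C:8]1(C)[O:4][N:9]=[C:5](Br)[C@H:3]1c1ccc(Br)cc1`, the same five atoms make up one ring: O4 is bonded to both N9 and C8, N9 is double bonded to C5, C5 still holds its bromine, and C3 links C5 to C8. Neither formal charge is left in that drawing.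

So two bonds form: C5-C3 and O4-C8. C3-C8 drops to a single bond. C5-N9 goes from triple to double as drawn. O4-N9 is drawn single on both sides. The methyl groups and the aryl ring stay where they are.

Conventions for these notes: energies are given in electronic energy at B3LYP-D3(BJ)/def2-SVP in the gas phase and a barrier is counted from the complex of the two partners, unless something else is named. Also, charges are IAO charges and bond orders are Wiberg bond orders in the IAO basis.

The atoms to look at are C5 and C3, then O4 and C8. Once 2% of the stretch of the path in which the bonds change lies behind, the electronic energy at B3LYP-D3(BJ)/def2-SVP in the gas phase has come to 9.4 kcal/mol above the complex of the two partners; C5-C3 measures 2.54 Å (bond order 0.06), O4-C8 measures 2.63 Å (0.05).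

Where does the transition state lie? The transition state is reached at 25% of the stretch of the path in which the bonds change.

How far have the forming bonds come there? Early or late is judged here by the bond orders: on average the two forming bonds have come 22% of their way at the transition state (early under 40%, late over 60%), which makes it early; the place on the way, in per cent of the stretch, is a second measure.

How high is the barrier? The climb comes out as a 13.2 kcal/mol barrier at B3LYP-D3(BJ)/def2-SVP in the gas phase, in electronic energy, above the complex of the two partners. Beside it stands a 15.8 kcal/mol barrier at ωB97M-V/def2-TZVP//B3LYP-D3(BJ)/def2-SVP in the gas phase, in electronic energy, above the complex of the two partners.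

Along the path the bonds change in one stage.

Back to the same two pairs, C5 with C3 and O4 with C8. Once 49% of the stretch of the path in which the bonds change lies behind, the electronic energy at B3LYP-D3(BJ)/def2-SVP in the gas phase has come to 6.2 kcal/mol above the complex of the two partners; C5-C3 measures 1.97 Å (bond order 0.60), O4-C8 measures 2.20 Å (0.40).

From the point at 49% of that stretch the energy has 49.3 kcal/mol yet to fall to the minimum at the product end of the path. The calculation gives a -43.1 kcal/mol reaction energy at B3LYP-D3(BJ)/def2-SVP in the gas phase, in electronic energy, between the minima at the two ends of the path. This step's reaction energy is better taken from ωB97M-V/def2-TZVP, which on the same geometries gives -54.0 kcal/mol.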